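`O=[N+]([O-])c1cccc([C@H:9]2[CH:7]=[CH:6][CH2:2][N:3]=[N:8]2)c1`

Start with what sits around the nitrogens. The ring holds two nitrogen atoms, N3 and N8, joined by a double bond, and each of them has one carbon neighbour. On the N8 side stands C9, which carries one hydrogen and a phenyl ring, and that phenyl ring has a nitro group meta to C9. On the N3 side stands C2, a methylene carbon with two hydrogens and no other group. C9 and C2 are linked through C7 and C6, which share a double bond and carry one hydrogen each. Walking round gives C9, C7, C6, C2, N3, N8 and back to C9, a six-membered ring. C9 is a stereocentre as drawn. So the two carbons next to the nitrogens differ plainly: one bears an aryl group and the other bears only hydrogens.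

The reaction as drawn is `O=[N+]([O-])c1cccc([C@H:9]2[CH:7]=[CH:6][CH2:2][N:3]=[N:8]2)c1>>O=[N+]([O-])c1cccc(/[CH:9]=[CH:7]\[CH:6]=[CH2:2])c1.[N:3]#[N:8]`. One molecule goes in and two come out. The ring comes apart and its two nitrogens leave as dinitrogen. C9-N8 breaks and C2-N3 breaks. What remains is a chain of four carbons, with the aryl group at the C9 end and a methylene end at C2. Within that chain, C9-C7 rises to a double bond, C6-C2 rises to a double bond, and C7-C6 drops to a single bond. N3-N8 rises to a triple bond. All six ring bonds are therefore involved, and none comes through the step as it was drawn. The stereocentre at C9 is gone in the product, and the nitro group stays as it is, outside the ring that opens.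

How high is the barrier to this ring opening?

Energies are electronic, at B3LYP-D3(BJ)/def2-SVP; the barrier is counted from the minimum at the reactant end of the path; each number in a solvent rests on single points at the gas-phase geometries and is set against the gas phase; 0.5 kcal/mol or less counts as about the same. The calculation finds a barrier of 8.7 kcal/mol in the gas phase for this ring opening. The conductor-like model raises the barrier by 2.0 kcal/mol in acetonitrile and raises it by 1.1 kcal/mol in toluene. SMD raises the barrier by 2.7 kcal/mol in acetonitrile and raises it by 1.4 kcal/mol in toluene. Between the conductor-like model and SMD the barrier differs most for acetonitrile: by 0.7 kcal/mol, SMD's being the higher. By charge is meant the IAO charge. The labelled atoms are the ring carbons C9, C7, C6 and C2 and the ring nitrogens N3 and N8; at them C9-N8 and C2-N3 break, C9-C7 and C6-C2 rise to double bonds, C7-C6 drops to a single bond and N3-N8 rises to a triple bond. At the transition state the labelled atoms bear about as much charge, signs aside, as at the reactant end of the path. In every 100 steps computed alike whose labelled atoms bear about as much charge, signs aside, at the transition state, acetonitrile in the conductor-like model lowers the barrier in 51, raises it in 16 and leaves it about the same in 33: this step belongs to the 16 with the higher barrier; in SMD acetonitrile raises this step's barrier.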